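Notes for later. Start at the reactant end of the path, with everything as drawn on the left: `CC(=O)Oc1cccc[c:3]1[C:5](=O)[N:6]=[N+:2]=[N-:4]>>CC(=O)Oc1cccc[c:3]1[N:6]=[C:5]=O.[N:2]#[N:4]`.

As drawn, from left to right, this step is a Curtius rearrangement.

On the left there is a six-membered benzene ring with two neighbouring substituents. One is the acetoxy group, joined to the ring through its oxygen. The other sits on ring carbon C3: the carbonyl carbon C5, which holds its oxygen and a chain of three nitrogens, N6, N2, N4. N2 carries the formal plus charge, N4 the formal minus. On the right, ring carbon C3 carries N6 directly, N6 is double-bonded to C5, C5 is double-bonded to its oxygen, and N2 and N4 stand apart as a molecule of dinitrogen. The acetoxy group is the same on both sides.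

Reading the two sides against each other gives the bond list. C3-N6 forms. C3-C5 breaks. N6-N2 breaks. C5-N6 rises to a double bond. N2-N4 rises to a triple bond. Two bonds break and one forms, and the partner of C3 changes from C5 to N6.

That leaves the open questions. How high is the barrier? Where on the path does the transition state lie? Do the three bonds C3-N6, C3-C5 and N6-N2 change together, or one after the other? And what is the energy of the whole step?

Two bookkeeping lines come next. The bond orders are of Wiberg's kind, in the IAO basis. Barriers are counted from the minimum at the reactant end of the path; unless something else is named they are given in electronic energy, in the gas phase, at B3LYP-D3(BJ)/def2-SVP.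

Now the molecule on the path. The three distances to look at are C3 to N6, C3 to C5 and N6 to N2, each with its bond order beside it. At 2% of the stretch of the path in which the bonds change the electronic energy at B3LYP-D3(BJ)/def2-SVP in the gas phase is 16.0 kcal/mol above the minimum at the reactant end of the path, with C3-N6 at 2.35 Å (bond order 0.02), C3-C5 at 1.52 Å (0.95), N6-N2 at 1.37 Å (1.29).

Next question: where is the saddle point on this stretch? The transition state lies at 23% of the stretch of the path in which the bonds change, and judged by how far the bond changes have come, the transition state is early.

How high is it? The climb comes out as a barrier of 39.1 kcal/mol in electronic energy above the minimum at the reactant end of the path at B3LYP-D3(BJ)/def2-SVP in the gas phase. The second figure for the same saddle point is a barrier of 30.3 kcal/mol in electronic energy above the minimum at the reactant end of the path at ωB97M-V/def2-TZVP//B3LYP-D3(BJ)/def2-SVP in the gas phase.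

Then the sequence. Take N6-N2 on its own, the bond to the nitrogens that end up as dinitrogen. N6-N2 is half changed at 17% of the stretch of the path in which the bonds change. At C3 the two bonds to look at are C3-N6 and C3-C5. C3-N6 is half changed at 46% of that stretch, and C3-C5 is half changed at 47% of that stretch. Along the path C3-N6 lags behind N6-N2, and along the path C3-C5 lags behind N6-N2. At the saddle point, N6-N2 is further along than C3-N6 at the transition state, and N6-N2 is further along than C3-C5 at the transition state. The path runs in one stage.

Next to look at: the tail of the stretch, with the same three distances. At 97% of the stretch of the path in which the bonds change the electronic energy at B3LYP-D3(BJ)/def2-SVP in the gas phase is 27.7 kcal/mol below the minimum at the reactant end of the path, with C3-N6 at 1.43 Å (bond order 0.96), C3-C5 at 2.12 Å (0.06), N6-N2 at 2.70 Å (0.01). At 97% of that stretch the path is not yet at its end: the energy there lies 22.6 kcal/mol above the minimum at the product end of the path. The step as a whole has a reaction energy of -50.3 kcal/mol in electronic energy between the minima at the two ends of the path at B3LYP-D3(BJ)/def2-SVP in the gas phase. On the same geometries the more reliable ωB97M-V/def2-TZVP gives this step a reaction energy of -57.9 kcal/mol.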